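`C[Si](C)(C)[C:2]#[N+:6][O-:1].C[C:8](F)=[CH2:5]`

Student: If one saddle point can be quoted with several different barriers, which number is "the barrier"?

Tutor: Begin with the ring of five atoms in which the bonds change, C2, N6, O1, C5 and C8, and read them off the step as drawn: `C[Si](C)(C)[C:2]#[N+:6][O-:1].C[C:8](F)=[CH2:5]>>C[Si](C)(C)[C:2]1=[N:6][O:1][CH2:5][C@:8]1(C)F`. The step drawn here, read from left to right, is a 1,3-dipolar cycloaddition of a nitrile oxide to an alkene. On the left, C2 carries the trimethylsilyl group and is joined to N6, which carries O1. In the partner, C8 carries a methyl group and the fluorine, and C5 is the methylene end. Two bonds form, C2-C8 and O1-C5. In the same step C8-C5 drops to a single bond, and C2-N6 is drawn as a double bond on the right.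

So what is open? How high does the saddle point of this step stand, and does that height stay the same from one level of theory to the next? A barrier is an energy difference between a saddle point and a chosen starting point, and it depends on the kind of energy and the method used. One saddle point can therefore carry several correct numbers.

To have one number to stand on, fix the convention: the level is ωB97M-V/def2-TZVP//B3LYP-D3(BJ)/def2-SVP in the gas phase and the energies are given in electronic energy, unless something else is named; a barrier is counted from the separated molecules. The calculation arrives at a barrier in electronic energy above the separated molecules at ωB97M-V/def2-TZVP//B3LYP-D3(BJ)/def2-SVP in the gas phase that comes to 26.2 kcal/mol.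

Now leave the geometries alone and change only the method. With the saddle point and the minima on both sides kept as optimised at B3LYP-D3(BJ)/def2-SVP, the barrier in electronic energy above the separated molecules in the gas phase comes to 20.4 kcal/mol at B3LYP-D3(BJ)/def2-SVP, 18.7 kcal/mol at B3LYP-D3(BJ)/6-31G(d), 20.9 kcal/mol at PBE0-D3(BJ)/def2-SVP, 24.2 kcal/mol at PBE0-D3(BJ)/def2-TZVP and 26.2 kcal/mol at ωB97M-V/def2-TZVP.

Each alternative can also be held against the method that produced the geometries. Set against B3LYP-D3(BJ)/def2-SVP, B3LYP-D3(BJ)/6-31G(d)//B3LYP-D3(BJ)/def2-SVP lowers the barrier, counted from the separated molecules, by 1.7 kcal/mol, both in electronic energy in the gas phase. Next, set against B3LYP-D3(BJ)/def2-SVP, PBE0-D3(BJ)/def2-SVP//B3LYP-D3(BJ)/def2-SVP moves the barrier, counted from the separated molecules, by 0.4 kcal/mol, which counts as about the same, both in electronic energy in the gas phase. Then, set against B3LYP-D3(BJ)/def2-SVP, PBE0-D3(BJ)/def2-TZVP//B3LYP-D3(BJ)/def2-SVP raises the barrier, counted from the separated molecules, by 3.8 kcal/mol, both in electronic energy in the gas phase.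

Where does the step lead? The product `C[C@:8]1(F)[CH2:5][O:1][N:6]=[C:2]1[Si](C)(C)C` holds a five-membered ring through C2, N6, O1, C5 and C8. For this step the calculation arrives at a -18.1 kcal/mol reaction energy in electronic energy between the minima at the two ends of the path at B3LYP-D3(BJ)/def2-SVP in the gas phase. Beside it stands a -26.5 kcal/mol reaction energy in electronic energy between the minima at the two ends of the path at ωB97M-V/def2-TZVP//B3LYP-D3(BJ)/def2-SVP in the gas phase.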